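Student: In this bicyclic urea, what happens along the path when a hydrogen moves from one carbon to its neighbour while the bond between those two carbons is lost?

Start with what the drawing shows. The reactant `O=C1N2C[C@@H:7]2[CH2:9][NH:6]1` has a three-membered ring holding a nitrogen, a methylene group and C7. That ring shares its nitrogen and C7 with a five-membered ring. Going round the five-membered ring from C7 you meet C9, then N6, then the carbonyl carbon, then the shared nitrogen. C9 carries H9 and sits between C7 and N6, and N6 carries a hydrogen of its own. In the product `[O-]C(=[N+]1C[CH2:7]1)[NH+:6]=[CH-:9]` the three-membered ring is still there, but the five-membered ring is open. C9-C7 breaks, C9-H9 breaks, and C7-H9 forms. As drawn, N6-C9 rises to a double bond, as does the bond from the carbonyl carbon to the ring nitrogen, while the carbon-oxygen bond drops to a single bond; the oxygen bears a negative charge, the ring nitrogen and N6 each bear a positive charge, and C9 bears a negative charge. The three reacting atoms C7, C9 and H9 make up a ring of three atoms at the transition state.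

What would one expect from the structures alone? The forecaster reasoned that the charge-separated product should lie high above the reactant, so that the transition state should be late. It expected the carbon-carbon bond to stretch first, and it expected the hydrogen to cross only afterwards, so that the path would run in two stages. Within the transfer, the forecaster thought that C9-H9 would have to loosen before C7-H9 could form. For the barrier, the forecaster guessed the price of cutting a carbon-carbon single bond to give such a product.

Now walk the path. Two conventions are needed: bond orders are Wiberg bond orders in the IAO basis, and what follows is electronic energy at B3LYP-D3(BJ)/def2-SVP in the gas phase wherever nothing else is named, with each barrier counted from the minimum at the reactant end of the path.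

On the reactant side, look at how near H9 stands to C7 and what is left of the link between the two carbons. The calculation gives a point there: 27% into the stretch of the path in which the bonds change, the electronic energy at B3LYP-D3(BJ)/def2-SVP in the gas phase stands at 85.6 kcal/mol above the minimum at the reactant end of the path; C7-H9 is 1.73 Å long (bond order 0.10), C9-H9 is 1.13 Å long (0.84), C9-C7 is 2.16 Å long (0.69).

Where does the top lie? In the calculation, the transition state lies at 44% of the stretch of the path in which the bonds change. On its character: the blind forecast that the transition state would be late does not hold: judged by how far the bond changes have come, the transition state is central.

How high is it? The calculation puts the saddle point at a barrier of 96.3 kcal/mol in electronic energy above the minimum at the reactant end of the path at B3LYP-D3(BJ)/def2-SVP in the gas phase. A single-point energy on the same geometry gives a barrier of 99.9 kcal/mol in electronic energy above the minimum at the reactant end of the path at ωB97M-V/def2-TZVP//B3LYP-D3(BJ)/def2-SVP in the gas phase. On the height, the blind forecast of 55.0 kcal/mol for the barrier in electronic energy above the minimum at the reactant end of the path at B3LYP-D3(BJ)/def2-SVP in the gas phase came out 41.3 kcal/mol too low.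

Do the bonds change one by one? For each bond the calculation marks a midpoint: C9-C7 is half changed at 41% of the stretch of the path in which the bonds change, C9-H9 is half changed at 46% of that stretch, and C7-H9 is half changed at 47% of that stretch. On the sequence of the two bonds to hydrogen: the blind forecast that C9-H9 would change before C7-H9 along the path stays open: the calculation does not settle it. On the form of the path: the forecast that the path would run in two stages does not hold: the path runs in one stage.

Finally, go to the product end and look again at the same three distances, and at the energy that remains. There, 97% into the stretch of the path in which the bonds change, the electronic energy at B3LYP-D3(BJ)/def2-SVP in the gas phase stands at 79.3 kcal/mol above the minimum at the reactant end of the path; C7-H9 is 1.10 Å long (bond order 0.88), C9-H9 is 1.90 Å long (0.06), C9-C7 is 2.64 Å long (0.04).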